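`COC(=O)c1ccc(-[n:4]2[n:8][n:6][c:3](C)[n:7]2)cc1`

C3-N6 and N4-N8: what becomes of these two bonds in `COC(=O)c1ccc(-[n:4]2[n:8][n:6][c:3](C)[n:7]2)cc1>>COC(=O)c1ccc([N-:4][N+:7]#[C:3]C)cc1.[N:8]#[N:6]`? The step drawn here, read from left to right, is a loss of dinitrogen from a 2-substituted tetrazole to a nitrile imine. Both of them break, and you can read that from the labels alone: neither pair of atoms is joined on the right-hand side.

What are you looking at on the left? The molecule `COC(=O)c1ccc(-[n:4]2[n:8][n:6][c:3](C)[n:7]2)cc1` is a methyl ester on a benzene ring, and para to the ester group stands a five-membered ring of four nitrogens and one carbon. Now walk round that ring by its labels. N4 is the ring nitrogen that carries the benzene ring, and its ring neighbours are N8 and N7. N8 is bonded to N6, N6 to C3, and C3 to N7, which closes the ring on N4. C3 carries a methyl group.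

And on the right? There are two molecules. One is `C[C:3]#[N+:7][N-:4]c1ccc(C(=O)OC)cc1`, an open chain in which the benzene ring sits on N4, N4 is joined to N7, N7 to C3, and C3 to its methyl group. N4 bears a formal negative charge and N7 a formal positive charge. The other is `[N:8]#[N:6]`, dinitrogen, made of N8 and N6.

Which bonds are new on the product side? Look for a link between two atoms that were apart on the left, and you will find none. What you do find is a triple bond drawn between C3 and N7, and another between N8 and N6. Both levels are run on one set of geometries, from B3LYP-D3(BJ)/def2-SVP; a reaction energy is the difference between the separate, relaxed molecules of the two sides; the energies are electronic, in the gas phase. This step's reaction energy reads 16.1 kcal/mol at B3LYP/def2-SVP and 19.9 kcal/mol at B3LYP-D3(BJ)/def2-SVP; the shift is +3.8 kcal/mol. Over 274 counted steps of this class, the median shift is +3.6 kcal/mol and eight of ten fall between +2.9 kcal/mol and +4.3 kcal/mol; among those counted, this step lies inside that span. As to a further step of the class, add 3.6 kcal/mol to the value at B3LYP/def2-SVP, and the result estimates that step's reaction energy at B3LYP-D3(BJ)/def2-SVP, usually to within 0.7 kcal/mol (how far that span reaches from its median); such a margin covers the move from one level to the other and says nothing of the error left at the second. On this step: 16.1 kcal/mol plus 3.6 kcal/mol gives 19.7 kcal/mol, where B3LYP-D3(BJ)/def2-SVP gives 19.9 kcal/mol, a gap of 0.2 kcal/mol, inside the margin.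

How often such an estimate holds was counted on some computed cases of the class; for further cases it may hold less often.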